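In `CO[c:9]1[cH:7][cH:4]o[cH:6]1` the methoxy group stands on C9, and C9 is bonded to C6, one of the two ring carbons next to the ring oxygen. The other such carbon, C4, is bonded to C7, which bears hydrogen. In `COC[CH:2]=[O:1]` the carbonyl carbon C2 bears a methoxymethyl group, and O1 is the carbonyl oxygen. Two bonds form on every path, and the reacting atoms form a ring of six atoms at the transition state. The fork lies in which ring carbon meets which aldehyde atom: on the para paths C4-C2 and C6-O1 form, and on the meta paths C6-C2 and C4-O1 form. The exo para path is written `CO[c:9]1[cH:7][cH:4]o[cH:6]1.COC[CH:2]=[O:1]>>COC[C@H:2]1[C@H:4]2O[C@H:6]([C:9](OC)=[CH:7]2)[O:1]1`, and the exo meta path is written `CO[c:9]1[cH:7][cH:4]o[cH:6]1.COC[CH:2]=[O:1]>>COC[C@@H:2]1[C@@H:6]2O[C@@H:4]([CH:7]=[C:9]2OC)[O:1]1`. Each of the two pairings comes in an exo and an endo form, which makes four paths. On all of them C2-O1 drops to a single bond.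

From the structures the forecaster reasoned that the methoxy group on C9 would enrich C6 far more than C4. The forecaster reasoned that C2 would be the most electrophilic atom of the aldehyde. It reasoned that the meta paths would join these two atoms and that the ring oxygen and the methoxy group would both hold the positive charge on C4 and C9. It reasoned that the para paths would join the poorer terminus C4 to C2 and would leave the charge on C6 and C7, out of direct reach of the methoxy group. The forecaster expected that both meta paths would lie well below both para paths. The forecaster judged that the endo arrangement of the methoxymethyl group would cost more than it gains, and that each exo path would lie a small margin below its endo partner.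

The level is ωB97M-V/def2-TZVP//B3LYP-D3(BJ)/def2-SVP in the gas phase and the energies are given in electronic energy, unless something else is named; a barrier is counted from the separated molecules. The blind forecast that the barriers would rise in the order the exo meta path, the endo meta path, the exo para path and the endo para path does not hold: in rising order of the barrier in electronic energy above the separated molecules at ωB97M-V/def2-TZVP//B3LYP-D3(BJ)/def2-SVP in the gas phase: the endo meta path, 16.4 kcal/mol, and the exo meta path, 17.3 kcal/mol, about the same; the endo para path, 21.2 kcal/mol; the exo para path, 23.0 kcal/mol.

The barrier in electronic energy above the separated molecules at ωB97M-V/def2-TZVP//B3LYP-D3(BJ)/def2-SVP in the gas phase of the endo meta path and that of the exo meta path lie 0.9 kcal/mol apart, which counts as about the same. The endo meta path and the exo meta path lie too close to name a winner. Between the two endo paths, the barrier in electronic energy above the separated molecules at ωB97M-V/def2-TZVP//B3LYP-D3(BJ)/def2-SVP in the gas phase of the endo meta path lies 4.8 kcal/mol below that of the endo para path. Set beside the exo para path, the barrier in electronic energy above the separated molecules at ωB97M-V/def2-TZVP//B3LYP-D3(BJ)/def2-SVP in the gas phase of the endo meta path lies 6.6 kcal/mol below that of the exo para path.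

The forming bonds are the next question. By bond order is meant the Wiberg bond order in the IAO basis, by charge the IAO charge, at B3LYP-D3(BJ)/def2-SVP. The transition state is central in all four paths. Computed distances come to C4-C2 at 1.84 Å and C6-O1 at 2.06 Å at the transition state of the exo para path, and C4-C2 is further along than C6-O1 at the transition state of the exo para path. The optimised structure of the endo partner has C4-C2 at 1.84 Å and C6-O1 at 2.04 Å at the transition state of the endo para path; at the transition state of the endo para path, C4-C2 is further along than C6-O1. Turning to the meta pairing, the calculation has C6-C2 at 1.83 Å and C4-O1 at 2.05 Å at the transition state of the endo meta path, and at the transition state of the endo meta path, C6-C2 is further along than C4-O1. The remaining saddle point has C6-C2 at 1.81 Å and C4-O1 at 2.12 Å at the transition state of the exo meta path; at the transition state of the exo meta path, C4-O1 is less advanced than C6-C2.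

Each path ends at its own bridged bicyclic product. For the first of the para products the calculation comes to a reaction energy on the exo para path of -7.1 kcal/mol in electronic energy between the separate, relaxed molecules of the two sides at ωB97M-V/def2-TZVP//B3LYP-D3(BJ)/def2-SVP in the gas phase. Its endo counterpart has a reaction energy on the endo para path of -6.4 kcal/mol in electronic energy between the separate, relaxed molecules of the two sides at ωB97M-V/def2-TZVP//B3LYP-D3(BJ)/def2-SVP in the gas phase. Among the meta products, the endo one has a reaction energy on the endo meta path of -7.0 kcal/mol in electronic energy between the separate, relaxed molecules of the two sides at ωB97M-V/def2-TZVP//B3LYP-D3(BJ)/def2-SVP in the gas phase. The exo one has a reaction energy on the exo meta path of -7.5 kcal/mol in electronic energy between the separate, relaxed molecules of the two sides at ωB97M-V/def2-TZVP//B3LYP-D3(BJ)/def2-SVP in the gas phase.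

A second set of energies comes with the optimisation itself. The para pairing shows a barrier on the exo para path of 20.9 kcal/mol in electronic energy above the separated molecules at B3LYP-D3(BJ)/def2-SVP in the gas phase and a barrier on the endo para path of 19.6 kcal/mol in electronic energy above the separated molecules at B3LYP-D3(BJ)/def2-SVP in the gas phase. The meta pairing shows a barrier on the endo meta path of 14.2 kcal/mol in electronic energy above the separated molecules at B3LYP-D3(BJ)/def2-SVP in the gas phase and a barrier on the exo meta path of 15.6 kcal/mol in electronic energy above the separated molecules at B3LYP-D3(BJ)/def2-SVP in the gas phase.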